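I start with the drawing: `[CH:2]#[C:4]c1ncccc1C#Cc1nc(C)sc1.[N:3](c1ccc(cc1)OC)=[N+:8]=[N-:9]>>c1c(C#Cc2c(nccc2)-[c:4]2[cH:2][n:3]([n:8][n:9]2)-c2ccc(cc2)OC)nc(C)s1`. C2 is the terminal alkyne carbon and bears only its hydrogen. C4 bears a pyridine ring, attached at the ring carbon next to the ring nitrogen. The neighbouring ring carbon carries a further alkyne, capped by a thiazole ring with a methyl group. On the other partner, N3 bears the anisyl ring, with the methoxy group opposite the azide. N9 is the terminal azide nitrogen, and N8 sits between N3 and N9.

What must change? C2-N3 forms and C4-N9 forms. The product carries a five-membered ring. This is a cycloaddition of an azide to a terminal alkyne that gives the 1,4-triazole.

Now I ask what one would expect from the structures. The forecaster saw the structures, the changing bonds, the method and the questions, but no number. The forecaster reasoned that the azide and the alkyne must both bend. It thought that the pyridine ring should lower the acceptor orbital of the alkyne. It reasoned that the methoxy group should make the azide slightly richer in electrons, and that this pairing should trim the barrier. It expected the two flat partners to stack, and it thought that the loss of this contact at the saddle point should add to the barrier.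

Then the two forming bonds. The forecaster expected C4-N9 to be the shorter of them at the saddle point. It reasoned, mistakenly, that N9 should carry the larger orbital coefficient, which in the donor orbital of an azide lies on the substituted nitrogen, N3. It thought that N3 should bond later because it must give up conjugation. The forecaster judged that the electrophilic character of C2 should narrow the gap and leave its direction intact. The energies and geometries were obtained with OrbMol v2, which is a neural network potential. The potential approximates ωB97M-V with def2-TZVPD. A small network trained on related steps at the potential's target DFT level corrected both geometries and energies.

Now I look at the saddle point. The optimised structure has 2.07 Å for C2-N3 and 2.19 Å for C4-N9 at the saddle point. Concerning the bond at N3, the guess of 2.22 Å for C2-N3 proved 0.15 Å too long. The forecast of 2.05 Å for C4-N9 ended up 0.14 Å too short.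

How much bonding do those distances carry? To judge that, GFN2-xTB supplied both the charges and the Wiberg bond orders. For the forming bonds I read a C2-N3 bond order of 0.28 at the saddle point and a C4-N9 bond order of 0.24. The alkyne carbons show a C2-C4 bond order of 2.52. The azide shows an N3-N8 bond order of 1.42 and an N8-N9 bond order of 2.12.

I move on to the height of the step. For the energies, counting starts at the complex of both partners, with gas-phase electronic energy. This step has a barrier that comes to 24.7 kcal/mol. The blind forecast of 20.5 kcal/mol for the barrier ended up 4.2 kcal/mol too low. For the whole step I find a -65.2 kcal/mol reaction energy, between the minima at either end. The barrier starts from one arrangement and conformer of the partners, and a lower one is not ruled out.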